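The ring of atoms in which the bonds change spans both molecules of the reaction `Fc1ccc([N:5]=[N+:7]=[N-:3])cc1.C[C:6](C)=[CH2:8]>>C[C:6]1(C)[N:5](c2ccc(F)cc2)[N:7]=[N:3][CH2:8]1`. At the saddle point the reacting atoms N5, N7, N3, C8 and C6 form a ring of five atoms. The step drawn here, read from left to right, is a 1,3-dipolar cycloaddition of an azide to an alkene. The azide is `[N-:3]=[N+:7]=[N:5]c1ccc(F)cc1`, and its three nitrogen atoms stand in a chain. N5 is the inner end of that chain and carries the aryl group, N7 is the central atom with the formal positive charge, and N3 is the terminal atom with the formal negative charge and no substituent. The aryl group is a benzene ring with a fluorine atom para to the ring carbon that holds N5, and the fluorine therefore sits on none of the reacting atoms. The alkene is isobutene, `[CH2:8]=[C:6](C)C`. Its two alkene carbons differ: C6 bears two methyl groups and no hydrogen, whereas C8 is a methylene end with two hydrogens.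

Two new bonds link the two molecules. N5-C6 forms between the aryl-bearing nitrogen and the carbon with the two methyl groups, and N3-C8 forms between the terminal nitrogen and the methylene end. No bond breaks in this step. The alkene bond C6-C8 drops to a single bond, and N5-N7 drops to a single bond as well. N3-N7 is drawn as a double bond on both sides of the reaction. The product is the triazoline `C[C:6]1(C)[CH2:8][N:3]=[N:7][N:5]1c1ccc(F)cc1`, in which a ring closes through N5, N7, N3, C8 and C6 and the formal charges of the azide are gone. In this product C6 is bonded to two methyl groups, to N5 and to C8, and it carries no hydrogen. C8 is a methylene group between C6 and N3. N5 is bonded to the aryl group, to N7 and to C6, while N7 and N3 carry no substituent. The aryl group and the two methyl groups thus stand on neighbouring ring atoms, N5 and C6.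

Energies are electronic, at B3LYP-D3(BJ)/def2-SVP in the gas phase, counted from the complex of the two partners; how far a bond has come means the share made of its change in Wiberg bond order between the path's two ends. This step's barrier is 20.2 kcal/mol and its reaction energy -18.4 kcal/mol. The saddle point in numbers: N5-C6 2.26 Å (bond order 0.26) and N3-C8 2.07 Å (bond order 0.41). The 434 steps of its class, computed alike, have a median of 35% for how far the two forming bonds have come at the saddle point, and eight of ten lie between 26% and 39%; here it is 34% on the mean: this step lies inside that span. Of these steps the half with a reaction energy of -21.0 kcal/mol or under has its saddle points at a median of 34%, the other half at 37%: in this class the bonds have come less far at the saddle points of the more downhill steps; this step is of the less downhill half. The 87 classes computed alike, cut in three by their median reaction energies: in the most downhill third (-107.9 kcal/mol to -31.5 kcal/mol) the classes' saddle points lie at a median of 27%, in the middle third at 39%, in the third at the uphill end (-9.5 kcal/mol to +39.7 kcal/mol) at 51%; this step's class, at -21.0 kcal/mol, is of the middle third; for related steps textbooks know this direction, the more downhill the earlier the saddle point, as the Hammond postulate. Within 9 points of the median of this step's class: there lie eight of ten or more of its steps, and so much a next step of the class has to allow for; less far the more downhill that next step is.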